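Look at what sits on the reacting atoms in `[H]/N=[C:8](/[N:4]=[C:6]=O)[CH2:3]O>>N=[C:8]=[N:4][C:6](=O)[CH2:3]O`. The steps of its class are taken from two public data sets and computed anew: those in which the same pattern of bonds between the same elements forms, breaks and changes in order. Start at C8: it is the carbon of an imine, so it carries a double bond to a nitrogen that bears one hydrogen, and two single bonds besides, one to C3 and one to N4. What is C3? It is the carbon of a hydroxymethyl group, with a hydroxyl oxygen and two hydrogens on it, and C8 is its one link to the rest of the molecule. And N4? It is the nitrogen of an isocyanate group: you see a single bond to C8 and a double bond to C6, and C6 has a double bond to its oxygen. The reactant has no ring as drawn.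

What has to happen to reach the product? Put the two drawings side by side and you find that the hydroxymethyl group has changed the carbon it stands on. C3-C8 breaks and C3-C6 forms, so C3 passes from one end of the chain C8, N4, C6 to the other. In the same step, C8-N4 rises to a double bond and N4-C6 drops to a single bond. Which atoms take part at the saddle point? C3, C8, N4 and C6, the reacting atoms, form a ring of four atoms there. The hydrogen on the imine nitrogen, the hydroxyl group on C3 and the oxygen on C6 all stay on their atoms. What is new in the product? C8 now bears two double bonds, one to each nitrogen, which makes a carbodiimide, and C6 is now a carbonyl carbon bearing N4 and the hydroxymethyl group.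

Counted from the minimum at the reactant end of the path: electronic energies, gas phase, geometries from B3LYP-D3(BJ)/def2-SVP throughout. 74.9 kcal/mol at B3LYP/def2-SVP, 74.5 kcal/mol at B3LYP-D3(BJ)/def2-SVP: this step's barrier moves by -0.4 kcal/mol between the two. Among the 135 steps of its class computed alike the median move is -0.6 kcal/mol; between -1.4 kcal/mol and +0.3 kcal/mol lie eight of ten: this step lies inside that span. What to allow for on a next step of this class computed alike: 0.9 kcal/mol around the barrier at B3LYP/def2-SVP with the class's median added, as in eight of ten or more of these steps. For this step the sum is 74.3 kcal/mol and the barrier at B3LYP-D3(BJ)/def2-SVP 74.5 kcal/mol: 0.2 kcal/mol apart, within the allowance; taken as it is, the barrier at B3LYP/def2-SVP misses that at B3LYP-D3(BJ)/def2-SVP by 0.4 kcal/mol; this step is one of the 135 steps counted.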